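In `O=[C:9]1[C@@H:7]2C[C@@H](C3CC3)[C@@H:4]([CH:3]=[CH:5]2)[O:6]1>>O=[C:9]=[O:6].C1CC1[C@@H]1C[CH:7]=[CH:5][CH:3]=[CH:4]1`, the reacting atoms C4 and C7 are the two bridgeheads of a bicyclic lactone, and each bears one hydrogen. As drawn, from left to right, this step is a retro-Diels-Alder loss of carbon dioxide from the bicyclic adduct of a 2-pyrone and an alkene. C4 carries the ring oxygen O6 and the alkene carbon C3, and its remaining ring neighbour is the methine carbon that bears the cyclopropyl group. C7 carries the carbonyl carbon C9 and the alkene carbon C5, and its remaining ring neighbour is a methylene carbon. Three bridges therefore join C4 to C7: the lactone unit O6-C9, the double bond between C3 and C5, and the saturated pair of carbons. The bonds C7-C9 and C4-O6 break. O6-C9 rises to a double bond, giving carbon dioxide, `O=C=O`. In the carbocycle `[CH:5]1=[CH:7]C[C@@H](C2CC2)[CH:4]=[CH:3]1`, C5-C3 drops to a single bond, while C7-C5 and C3-C4 each rise to a double bond, making a cyclohexadiene in which C4 and C7 are now alkene carbons. The geometries come from B3LYP-D3(BJ)/def2-SVP; the barriers, electronic energies in the gas phase, count from the reactant at its lowest located minimum. 39.2 kcal/mol at M06-2X/def2-TZVP, 38.7 kcal/mol at ωB97M-V/def2-TZVP: this step's barrier moves by -0.5 kcal/mol between the two. That move has a median of -0.5 kcal/mol in its class (244 steps computed alike) and runs from -0.7 kcal/mol to -0.2 kcal/mol in eight of ten: this step lies inside that span. The rule to carry over to a next step of this class computed alike: barrier at M06-2X/def2-TZVP plus the class's median gives the barrier at ωB97M-V/def2-TZVP, within 0.3 kcal/mol for eight of ten or more of the steps counted. Two distances for this step: 0.5 kcal/mol between its barriers at M06-2X/def2-TZVP and at ωB97M-V/def2-TZVP as they stand, 0.0 kcal/mol once the median is added (38.7 kcal/mol): the latter is within the allowance. None of the 244 steps counted is this step.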